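The reaction `C=C[C:8]#[N+:6][O-:9].COC[CH:1]=[S:2]>>C=C[C:8]1=[N:6][O:9][C@H:1](COC)[S:2]1` starts from two molecules whose groups can be read straight off the drawing. C8 of the nitrile oxide bears a vinyl group, whose carbon-carbon double bond stands directly next to this reacting atom. C8 is triply bonded to N6, which carries a formal positive charge and is joined to O9, the bearer of a formal negative charge. The other molecule is a thioaldehyde: C1 is double-bonded to S2 and carries one hydrogen atom and a methoxymethyl group, whose ether oxygen stands one carbon away from C1. Two bonds form in the reaction. At the carbon end of the nitrile oxide chain, the new bond C8-S2 forms to the sulfur atom of the thioaldehyde. At the oxygen end, the new bond O9-C1 forms to the thioaldehyde carbon. C8-N6 drops to a double bond, and S2-C1 drops to a single bond. The product holds a new ring of five atoms and no formal charges. C1, now bonded to O9 and S2, is a stereocentre drawn in one configuration.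

A card (a summary in numbers, counted over reactions of one class) of this reaction's class rests on 34 reactions that we have computed ourselves; each is, as drawn, a 1,3-dipolar cycloaddition of a nitrile oxide to a thiocarbonyl group; these reactions all pair a nitrile oxide with thioformaldehyde, a thioaldehyde whose thioformyl group stands on a saturated carbon or an aromatic ring, or a thioketone; their size: 5 to 10 non-hydrogen atoms in all. The setting: electronic energy, ωB97M-V/def2-TZVP//B3LYP-D3(BJ)/def2-SVP, the gas phase; a barrier is measured from the separated molecules. The card's median barrier is 2.5 kcal/mol, and eight of ten of its barriers lie between 0.9 kcal/mol and 5.2 kcal/mol. On its own members, one left out at a time, the card's estimate errs by 1.2 kcal/mol on the mean and stays within two kcal/mol for 79% of them. Without this reaction in the count the card's median, its estimate, is 2.6 kcal/mol. This reaction's barrier from the calculation itself is 2.1 kcal/mol. Held against the range that eight in ten of the card's barriers fill, this barrier lies inside it. The estimate is 0.5 kcal/mol too high; this miss is smaller than the card's mean error, 1.2 kcal/mol. At the saddle point, eight of ten of the card's reactions show C8-S2 at 2.45 Å to 2.55 Å; estimate 2.49 Å, calculation 2.48 Å; eight of ten of the card's reactions show O9-C1 at 2.28 Å to 2.46 Å; estimate 2.36 Å, calculation 2.32 Å.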